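As drawn, `N#C[c:1]1[cH:3][cH:7]o[cH:9]1` is a five-membered ring with one oxygen, and that oxygen sits between C7 and C9. C1 bears a cyano group and is joined to C9. In `N#C[C:6]#[CH:2]` the triple bond runs between C2 and C6, where C6 carries the second cyano group and C2 a hydrogen. The product `N#C[C:1]1=[CH:3][C@@H:7]2O[C@H:9]1[C:6](C#N)=[CH:2]2` shows what must happen: C7-C2 forms and C9-C6 forms, and the reacting atoms make a ring of six atoms at the transition state.

How high should the climb be? The forecaster reasoned that the ring would have to give up its cyclic stabilisation on the way to the saddle point. It reasoned that the cyano group on C1 would make the ring still less willing to donate. The forecaster thought that the cyano group on C6 would make the alkyne a good partner, and that its linear shape would make the approach easy. The two effects were expected to cancel in part.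

How much energy should be released? The forecaster argued that trading pi bonds for sigma bonds would pay, but that the bridged product and the lost stabilisation of the ring would take back part of the gain.

A convention comes before any number: energies are given in electronic energy at ωB97M-V/def2-TZVP//B3LYP-D3(BJ)/def2-SVP in the gas phase, unless something else is named, and a barrier is counted from the separated molecules.

For the saddle point the calculation gives a 23.9 kcal/mol barrier in electronic energy above the separated molecules at ωB97M-V/def2-TZVP//B3LYP-D3(BJ)/def2-SVP in the gas phase. On the barrier, the blind forecast of 27.0 kcal/mol for the barrier in electronic energy above the separated molecules at ωB97M-V/def2-TZVP//B3LYP-D3(BJ)/def2-SVP in the gas phase was 3.1 kcal/mol too high. The two sides are separated by a reaction energy of -16.8 kcal/mol in electronic energy between the separate, relaxed molecules of the two sides at ωB97M-V/def2-TZVP//B3LYP-D3(BJ)/def2-SVP in the gas phase. The blind forecast of -12.0 kcal/mol for the reaction energy in electronic energy between the separate, relaxed molecules of the two sides at ωB97M-V/def2-TZVP//B3LYP-D3(BJ)/def2-SVP in the gas phase was 4.8 kcal/mol too high.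

What does the kind of energy do to the barrier? As a start, going from electronic energy to electronic energy with zero-point energy at B3LYP-D3(BJ)/def2-SVP in the gas phase moves the barrier, counted from the separated molecules, by 0.6 kcal/mol, which counts as about the same. One kind further, going from electronic energy to enthalpy at B3LYP-D3(BJ)/def2-SVP in the gas phase moves the barrier, counted from the separated molecules, by 0.0 kcal/mol, which counts as about the same. The free energy is another matter: here the same saddle point stands for a 35.5 kcal/mol barrier in free energy (harmonic, 1 atm) above the separated molecules at ωB97M-V/def2-TZVP//B3LYP-D3(BJ)/def2-SVP in the gas phase.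

What of the soft vibrations? In the treatment after Grimme each vibration's entropy lies between that of a harmonic oscillator and that of a free rotor, the closer to the rotor the softer the vibration, while zero-point energy and enthalpy stay harmonic. Treated in this way, the step has a 35.9 kcal/mol barrier in free energy (low modes after Grimme, 1 atm) above the separated molecules at ωB97M-V/def2-TZVP//B3LYP-D3(BJ)/def2-SVP in the gas phase. With the other standard state it is a 34.0 kcal/mol barrier in free energy (low modes after Grimme, 1 M) above the separated molecules at ωB97M-V/def2-TZVP//B3LYP-D3(BJ)/def2-SVP in the gas phase.

What do other levels make of the same geometries? Side by side, with the saddle point and the minima on both sides kept as optimised at B3LYP-D3(BJ)/def2-SVP, the barrier in electronic energy above the separated molecules in the gas phase comes to 20.1 kcal/mol at B3LYP-D3(BJ)/def2-SVP, 25.0 kcal/mol at B3LYP/6-31G(d), 21.5 kcal/mol at M06-2X/6-31G(d), 18.2 kcal/mol at PBE0-D3(BJ)/def2-TZVP and 23.9 kcal/mol at ωB97M-V/def2-TZVP. Among the shifts, set against B3LYP-D3(BJ)/def2-SVP, B3LYP/6-31G(d)//B3LYP-D3(BJ)/def2-SVP raises the barrier, counted from the separated molecules, by 4.9 kcal/mol, both in electronic energy in the gas phase. In the other direction, set against B3LYP-D3(BJ)/def2-SVP, PBE0-D3(BJ)/def2-TZVP//B3LYP-D3(BJ)/def2-SVP lowers the barrier, counted from the separated molecules, by 1.9 kcal/mol, both in electronic energy in the gas phase.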